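Take the reactant end of the path, where the two molecules are still two and every bond has the order drawn for the reactants: `C[C:4](=[O:6])[C:2](c1ccccn1)=[C:10]=[O:5].[CH2:8]=[O:3]>>C[C:4]1=[C:2](c2ccccn2)[C:10](=[O:5])[O:3][CH2:8][O:6]1`. One partner, `C[C:4](=[O:6])[C:2](c1ccccn1)=[C:10]=[O:5]`, is a ketene: C2 is doubly bonded to C10, and C10 is doubly bonded to O5. C2 also carries an acetyl group, whose carbonyl carbon is C4 and whose oxygen is O6, and a pyridine ring, attached through the ring carbon next to the ring nitrogen. The other partner, `[CH2:8]=[O:3]`, is formaldehyde, with C8 doubly bonded to O3 and two hydrogens on C8. On the right stands a single molecule, `C[C:4]1=[C:2](c2ccccn2)[C:10](=[O:5])[O:3][CH2:8][O:6]1`.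

The step drawn here, read from left to right, is a [4+2] cycloaddition of an alpha-oxoketene with a carbonyl compound to a 1,3-dioxin-4-one.

Read by its labels, the step joins the chain of four atoms O6, C4, C2 and C10 at both of its ends to the two atoms of formaldehyde. Two new bonds form. O6-C8 closes between the acetyl oxygen and the formaldehyde carbon, and C10-O3 closes between the ketene carbon and the formaldehyde oxygen. No bond breaks; the other changes drawn are changes of order. C4-C2 rises to a double bond, which joins the former acetyl carbon to the former ketene centre C2. O6-C4 drops to a single bond, so O6 is now an ether-type ring oxygen. C2-C10 drops to a single bond as well, and C8-O3 drops to a single bond.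

The ring of the product has six members, in the order C4, C2, C10, O3, C8 and O6. Each of its atoms can be read off for what it bears. C10 has O5 as a carbonyl oxygen outside the ring, drawn with a double bond on both sides of the arrow. C8 stands between O3 and O6 and bears its two hydrogens. C4 bears the methyl group, and its ring neighbour C2 bears the pyridine ring, so these two groups stand on the two ends of the new carbon-carbon double bond. The methyl group on C4 and the pyridine ring on C2 appear unchanged on the right-hand side.

How far a bond has come means the share that it has made of its change in Wiberg bond order between the path's two ends; energies are electronic, at B3LYP-D3(BJ)/def2-SVP, in the gas phase, counted from the complex of the two partners. 7.3 kcal/mol is the barrier, -32.4 kcal/mol the reaction energy. The saddle point in numbers: O6-C8 2.15 Å (bond order 0.19) and C10-O3 2.15 Å (bond order 0.18). There the two forming bonds have come 17% of their way on the mean; in its class, 136 steps computed alike, the median is 24% and eight of ten lie between 19% and 32%: this step lies under the lower end of that span. Halved at the median of their reaction energies, -22.6 kcal/mol, these steps show a median of 22% at the saddle points of the more downhill half and of 27% in the other half: in this class the bonds have come less far at the saddle points of the more downhill steps; this step is of the more downhill half. Three classes computed alike, in the order of their median reaction energies, each with that median and with the median of how far the bonds have come at its saddle points: 154 steps of the kind a 1,3-dipolar cycloaddition of an azide to an alkyne: -66.5 kcal/mol, 22%; this step's own class, 136 steps: -22.6 kcal/mol, 24%; 72 steps of the kind a [2,3]-sigmatropic rearrangement of a propargylic sulfenate to an allenyl sulfoxide: +4.1 kcal/mol, 50%. In this step's class the bonds have come within 8 points of the class's median in eight of ten or more of the steps: so much to allow for on a next step of the class; less far the more downhill that next step is. At the more reliable ωB97M-V/def2-TZVP the median reaction energy for the [2,3]-sigmatropic rearrangement of a propargylic sulfenate to an allenyl sulfoxide would be about -4 kcal/mol in place of +4.1 kcal/mol, so over half of the steps counted for it are downhill, not uphill.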